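In `N#C[C:8]#[N+:7][O-:9].CC[C:2]#[C:1]C(=O)OC>>CC[c:2]1[o:9][n:7][c:8](C#N)[c:1]1C(=O)OC`, two bonds have to be made, C8-C1 and O9-C2. The step drawn here, read from left to right, is a 1,3-dipolar cycloaddition of a nitrile oxide to an alkyne. The nitrile oxide has a carbon-nitrogen triple bond, C8-N7, with a formal positive charge on N7 and a formal negative charge on O9, and a cyano group stands on C8. The alkyne has its triple bond between C1 and C2, with a methyl ester group on C1 and an ethyl group on C2. The new C8-C1 bond joins the carbon bearing the cyano group to the carbon bearing the ester group, and the new O9-C2 bond joins the negatively charged oxygen to the carbon bearing the ethyl group. The nitrile oxide supplies C8, N7 and O9 to the new ring, and the alkyne supplies C1 and C2. The product is an isoxazole, a five-membered ring that carries neither formal charge and in which C8-N7 and C1-C2 are each drawn as double bonds. Barriers from the separated molecules, in electronic energy, in the gas phase, on geometries optimised at B3LYP-D3(BJ)/def2-SVP. 15.5 kcal/mol at M06-2X/def2-TZVP, 12.0 kcal/mol at ωB97M-V/def2-TZVP: this step's barrier moves by -3.5 kcal/mol between the two. Among the 138 steps of its class computed alike the median move is -3.0 kcal/mol; between -3.8 kcal/mol and -1.6 kcal/mol lie eight of ten: this step lies inside that span. For a next step computed alike expect the barrier at ωB97M-V/def2-TZVP within 1.4 kcal/mol of its barrier at M06-2X/def2-TZVP plus the class's median: in the class itself that held for eight of ten or more of the steps. If nothing is added, this step's barrier at M06-2X/def2-TZVP is 3.5 kcal/mol off the one at ωB97M-V/def2-TZVP; the sum with the median, 12.5 kcal/mol, is 0.5 kcal/mol off, within the allowance. The 138 steps counted include this step.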